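What sits at the reacting atoms can be read off the drawing: `COc1ccc([C:5](=O)[O:9]/[CH:6]=[N:2]/C)cc1>>COc1ccc([C:5](=O)[N:2](C)[CH:6]=[O:9])cc1`. C5 is a carbonyl carbon that carries a para-methoxyphenyl group and O9. O9 links C5 to C6. C6 bears one hydrogen and is double-bonded to N2, and N2 carries a methyl group.

What has to change? N2-C5 forms and O9-C5 breaks. C6-O9 rises to a double bond and C6-N2 drops to a single bond. On the right, N2 carries the methyl group, the acyl carbon C5 and C6, now a formyl carbon. The step drawn here, read from left to right, is a Mumm rearrangement.

What should such a shift cost? The forecaster reasoned that N2 must reach C5 across only O9 and C6. It reasoned that this geometry would force poor orbital alignment. The forecaster expected the para-methoxyphenyl group to make C5 a somewhat poorer electrophile. Both demands were expected to push the barrier up.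

And the energy of the whole step? The forecaster expected the step to release energy. The forecaster argued that a nitrogen between two carbonyl groups should be worth more than the ester and imine of the reactant. It reasoned that a formyl carbonyl should be stronger than an imine.

A number means little until its terms are fixed. The level is ωB97M-V/def2-TZVP//B3LYP-D3(BJ)/def2-SVP in the gas phase and the energies are given in electronic energy, unless something else is named; a barrier is counted from the reactant at its lowest located minimum.

How high, then, is the saddle point? The calculation finds a 24.8 kcal/mol barrier in electronic energy above the reactant at its lowest located minimum at ωB97M-V/def2-TZVP//B3LYP-D3(BJ)/def2-SVP in the gas phase. The blind forecast of 32.0 kcal/mol for the barrier in electronic energy above the reactant at its lowest located minimum at ωB97M-V/def2-TZVP//B3LYP-D3(BJ)/def2-SVP in the gas phase came out 7.2 kcal/mol too high.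

Does that count depend on the chosen zero? The minimum at the reactant end of the path is a starting point of its own, and from it the climb comes out as a 24.8 kcal/mol barrier in electronic energy above the minimum at the reactant end of the path at ωB97M-V/def2-TZVP//B3LYP-D3(BJ)/def2-SVP in the gas phase.

Does the height depend on the level? On the geometries optimised at B3LYP-D3(BJ)/def2-SVP, the saddle point's and those of the minima on both sides, the barrier in electronic energy above the reactant at its lowest located minimum in the gas phase comes to 23.2 kcal/mol at B3LYP-D3(BJ)/def2-SVP, 23.3 kcal/mol at PBE0-D3(BJ)/def2-SVP, 25.6 kcal/mol at ωB97X-D/def2-SVP and 24.8 kcal/mol at ωB97M-V/def2-TZVP. In electronic energy in the gas phase, the change from B3LYP-D3(BJ)/def2-SVP to PBE0-D3(BJ)/def2-SVP//B3LYP-D3(BJ)/def2-SVP moves the barrier, counted from the reactant at its lowest located minimum, by 0.1 kcal/mol, which counts as about the same. A second comparison takes the other functional: in electronic energy in the gas phase, the change from B3LYP-D3(BJ)/def2-SVP to ωB97X-D/def2-SVP//B3LYP-D3(BJ)/def2-SVP raises the barrier, counted from the reactant at its lowest located minimum, by 2.4 kcal/mol.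

Where does the step lead? The path ends with a reaction energy of -13.4 kcal/mol in electronic energy between the minima at the two ends of the path at ωB97M-V/def2-TZVP//B3LYP-D3(BJ)/def2-SVP in the gas phase. Beside it stands a reaction energy of -15.2 kcal/mol in electronic energy between the minima at the two ends of the path at B3LYP-D3(BJ)/def2-SVP in the gas phase. The third figure is a reaction energy of -17.8 kcal/mol in electronic energy between the separate, relaxed molecules of the two sides at ωB97M-V/def2-TZVP//B3LYP-D3(BJ)/def2-SVP in the gas phase. The blind forecast of -13.0 kcal/mol for the reaction energy in electronic energy between the separate, relaxed molecules of the two sides at ωB97M-V/def2-TZVP//B3LYP-D3(BJ)/def2-SVP in the gas phase came out 4.8 kcal/mol too high.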